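Take the step as you see it drawn, and look at which groups sit on the reacting atoms: `[CH2:9]=[S+:2][O-:3].COC(=O)[CH:6]=[CH2:7]>>COC(=O)[C@H:6]1[O:3][S:2][CH2:9][CH2:7]1`. As drawn, from left to right, this step is a 1,3-dipolar cycloaddition of a sulfine (a thiocarbonyl oxide) to an alkene. What do you have on the left? In `[CH2:9]=[S+:2][O-:3]`, C9 is a methylene end, double-bonded to S2; S2 carries the formal positive charge, and O3, attached to it, carries the formal negative one. The second molecule, `[CH2:7]=[CH:6]C(=O)OC`, is methyl acrylate: C7 is its methylene end, and C6, its partner across the double bond, holds one hydrogen and the methoxycarbonyl group. And on the right? The product `COC(=O)[C@@H:6]1[CH2:7][CH2:9][S:2][O:3]1` is an uncharged five-membered ring of C6, O3, S2, C9 and C7, with the ester group on C6. Which bonds are new? C9-C7 forms, and O3-C6 forms. What becomes of the two double bonds? C9-S2 drops to a single bond, and C7-C6 drops to a single bond.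

The comparison is of electronic energies in the gas phase; both levels are run on one set of geometries, from B3LYP-D3(BJ)/def2-SVP; a reaction energy is the difference between the separate, relaxed molecules of the two sides. The reaction energy of this step is -37.3 kcal/mol at B3LYP/def2-SVP, -43.6 kcal/mol at B3LYP-D3(BJ)/def2-SVP: a shift of -6.3 kcal/mol. Among the 512 steps counted for this class, the median shift is -9.6 kcal/mol, with eight of ten between -11.6 kcal/mol and -7.4 kcal/mol; this step, one of those counted, lies over that span. With a further step of this class in hand, the reaction energy at B3LYP-D3(BJ)/def2-SVP is estimated as the one at B3LYP/def2-SVP less 9.6 kcal/mol, allowing 2.2 kcal/mol, as far as that span reaches from the median; such a margin covers the move from one level to the other and says nothing of the error left at the second. This step by the rule: -37.3 kcal/mol less 9.6 kcal/mol comes to -46.9 kcal/mol; the calculation at B3LYP-D3(BJ)/def2-SVP has -43.6 kcal/mol; the difference, 3.3 kcal/mol, is outside the margin. The def2-SVP basis is too small for the bonds of oxidised sulfur. On the same geometries the more reliable ωB97M-V/def2-TZVP gives this step a reaction energy of -34.5 kcal/mol.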